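In `c1ccc([CH:1]=[N+:2]=[N-:9])cc1.C[C:4]1=[CH:6]C(=O)OC1=O>>C[C@:4]12C(=O)OC(=O)[C@H:6]1[C@H:1](c1ccccc1)[N:2]=[N:9]2`, a phenyl group and a hydrogen sit on C1, the carbon of the diazo group. C4 carries a methyl group and a carbonyl carbon; C6 carries a hydrogen and the other carbonyl carbon.

The step drawn here, read from left to right, is a 1,3-dipolar cycloaddition of a diazo compound to an alkene.

What are the two molecules on the left? `[N-:9]=[N+:2]=[CH:1]c1ccccc1` is phenyldiazomethane: its chain C1, N2, N9 is drawn with a positive charge on N2 and a negative charge on the terminal N9. `C[C:4]1=[CH:6]C(=O)OC1=O` is a cyclic anhydride, a ring of five atoms made up of C4, C6, the two carbonyl carbons and the oxygen between them, with a double bond from C4 to C6.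

What stands on the right? `C[C@@:4]12[N:9]=[N:2][C@@H:1](c3ccccc3)[C@@H:6]1C(=O)OC2=O` is a single bicyclic molecule with no formal charges. A new ring of five atoms, C1, N2, N9, C4 and C6, shares the C4-C6 bond with the anhydride ring. Within the new ring, N2 and N9 are joined by a double bond.

Which bonds are new, and which are gone? C1-C6 forms, and N9-C4 forms. No bond breaks: C1-N2 drops to a single bond, and C6-C4 drops to a single bond.

What do the reacting carbons carry on the product side? C4 has four neighbours: the methyl carbon, a carbonyl carbon, C6 and N9. C1 and C6 each carry one hydrogen. All three carbons are drawn with a defined configuration.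

The comparison is of electronic energies in the gas phase; by reaction energy is meant the difference between the separate, relaxed molecules of the two sides; both levels are run on one set of geometries, from B3LYP-D3(BJ)/def2-SVP. The reaction energy of this step is -24.0 kcal/mol at B3LYP-D3(BJ)/def2-SVP, -19.4 kcal/mol at B3LYP-D3(BJ)/def2-TZVP: a shift of +4.6 kcal/mol. Among the 719 steps counted for this class, the same change of level shifts the reaction energy by +4.7 kcal/mol in the median, by +3.8 kcal/mol to +6.3 kcal/mol in eight of ten; among those counted, this step lies inside that span. For a further step in this class, the reaction energy at B3LYP-D3(BJ)/def2-TZVP is estimated as the one at B3LYP-D3(BJ)/def2-SVP plus 4.7 kcal/mol, give or take 1.6 kcal/mol, as far as that span reaches from the median; such a margin covers the move from one level to the other and says nothing of the error left at the second. This step by the rule: -24.0 kcal/mol plus 4.7 kcal/mol comes to -19.3 kcal/mol; the value computed at B3LYP-D3(BJ)/def2-TZVP is -19.4 kcal/mol; the difference, 0.1 kcal/mol, is inside the margin. With the geometries unchanged, a better level, ωB97M-V/def2-TZVP, gives this step a reaction energy of -31.5 kcal/mol.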